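What can be read off the drawing before any number is asked for? The alkene `[CH2:9]=[CH:6]C` has a methyl group on C6, while C9 is an unsubstituted methylene end. The other reactant, `N[CH2:1][C:8](N)(O)[OH:4]`, has a tetrahedral carbon, C8, which bears an amino group, two hydroxyl groups and the carbon C1. C1 is a methylene carbon with an amino group of its own. One of the two hydroxyl groups is O4 with H4.

Which bonds have to change? Set beside the products `N[C:8](=[O:4])O` and `C[CH2:6][CH2:9][CH2:1]N`, the reactants show four. H4-C6 forms and C1-C9 forms. O4-H4 breaks and C8-C1 breaks. As drawn, C8-O4 rises to a double bond and C6-C9 drops to a single bond. The six named atoms, H4, C6, C9, C1, C8 and O4, make up a ring at the saddle point.

What would one say about this ring from the structures alone? The forecaster reasoned that moving a hydrogen from oxygen to carbon should be the easier of the two transfers. It expected the oxygen-hydrogen bond to be clearly stretched at the saddle point, and it expected the new carbon-carbon bond to be still long and only partly made. The forecaster argued that a carbon-carbon single bond would have to be stretched a good deal before its replacement could pay anything back. It thought that the amino group on the migrating carbon should ease that cost somewhat. The forecaster judged that the heteroatoms on the tetrahedral carbon would help it to let the migrating carbon go, so the climb was expected to be that of a demanding thermal group transfer.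

How long are the four bonds at the saddle point? The calculation gives H4-C6 at 1.23 Å and C1-C9 at 2.55 Å and O4-H4 at 1.41 Å and C8-C1 at 2.17 Å at the transition state. On the new carbon-carbon contact: the forecast of 2.25 Å for C1-C9 came out 0.30 Å too short. On the hydroxyl bond: the forecast of 1.28 Å for O4-H4 came out 0.13 Å too short, which counts as a hit.

A length alone does not say what share of its change a bond has made, and for that a scale must be named: the bond orders are of Wiberg's kind, in the IAO basis and the charges are IAO charges, at B3LYP-D3(BJ)/def2-SVP on the data set's geometries. On the hydrogen's side of the ring, O4-H4 has made 67% of its change in bond order at the transition state, and H4-C6 has made 59% of its change in bond order. On the carbon's side, C8-C1 has made 56% of its change in bond order, and C1-C9 has made 31% of its change in bond order. On the hydroxyl bond set against the new carbon-carbon bond: the blind forecast that O4-H4 would be further along than C1-C9 at the transition state holds: at the transition state, O4-H4 is further along than C1-C9. The same question can be put to the old carbon-carbon bond and the new one, and at the transition state, C8-C1 is further along than C1-C9. How evenly do the four share the work? The calculation gives a synchronicity of 0.86 at the transition state, and the four forming and breaking bonds have made 53% of their change in bond order on average at the transition state. On where the saddle point stands between the two sides: this is a central transition state.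

Does charge pile up on the migrating carbon? The calculation gives -0.26 e on C1 at the transition state and 0.50 e on C8.

Only now does the height of the climb come up, and a convention has to be fixed: energies are given in electronic energy at B3LYP-D3/TZVP in the gas phase, unless something else is named, and a barrier is counted from the separate reactants, each as the data set optimised it on its own. The RGD1 data set gives the energies, at B3LYP-D3/TZVP; ours, on the set's geometries, are the bond orders and charges, at B3LYP-D3(BJ)/def2-SVP; the set assigned the saddle point to this reaction with a trained classifier, and it reports no path followed from it at a DFT level. For the forward direction the calculation gives a barrier of 78.7 kcal/mol in electronic energy at B3LYP-D3/TZVP in the gas phase (above the separate reactants, each as the data set optimised it on its own). On that height: the blind forecast of 46.0 kcal/mol for the barrier in electronic energy at B3LYP-D3/TZVP in the gas phase (above the separate reactants, each as the data set optimised it on its own) came out 32.7 kcal/mol too low. How do the two sides compare? The calculation gives a reaction energy of -25.7 kcal/mol in electronic energy at B3LYP-D3/TZVP in the gas phase (between the molecules of the two sides, each as the data set optimised it on its own). For the way back the calculation gives a reverse barrier in electronic energy at B3LYP-D3/TZVP in the gas phase (above the separate products, each as the data set optimised it on its own) that comes to 104.4 kcal/mol. A second calculation, at the more reliable ωB97M-V/def2-TZVP//B3LYP-D3(BJ)/def2-SVP and with each molecule at its lowest located minimum, gives this step a forward barrier of 92.5 kcal/mol.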